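Start with the open chain, `C/[CH:9]=[N:7]\[NH:8]/[C:5](C)=[CH:6]/O`. C9 is the carbon end of a carbon-nitrogen double bond and carries a methyl group and a hydrogen. N7 is tied to N8, which bears a hydrogen and sits on C5. C5 carries a methyl group and is double-bonded to C6, and C6 holds the hydroxyl group. So the two ends of the chain, C6 and C9, are both carbons of double bonds, and they are joined through C5, N8 and N7.

In the product, `C[C@@H:9]1[N:7]=[NH+:8][C-:5](C)[C@@H:6]1O`, C6-C9 is the new bond, so a five-membered ring is drawn. The C5-C6 and C9-N7 bonds each drop to a single bond, and N7-N8 rises to a double bond. As drawn, C5 now has a formal negative charge, N8 a formal positive charge, and the methyl-bearing C9 and the hydroxyl-bearing C6 are both stereocentres.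

The saddle point and the minima on both sides of it were optimised at B3LYP-D3(BJ)/def2-SVP; each other level is a single-point energy on those geometries. Two things are open for somebody who wants to quote a barrier for this ring closure. How high is it? And how does the number differ from one level to another?

To fix the terms: what follows is electronic energy at B3LYP-D3(BJ)/def2-SVP in the gas phase wherever nothing else is named, with each barrier counted from the minimum at the reactant end of the path.

The dispersion term comes up next, and here at B3LYP-D3(BJ)/def2-SVP, in electronic energy, the D3(BJ) dispersion term moves the barrier, counted from the minimum at the reactant end of the path, by 0.4 kcal/mol, which counts as about the same. Then comes the change of both method and basis set: going from B3LYP-D3(BJ)/def2-SVP to ωB97M-V/def2-TZVP//B3LYP-D3(BJ)/def2-SVP, in electronic energy in the gas phase, moves the barrier, counted from the minimum at the reactant end of the path, by 0.5 kcal/mol, which counts as about the same.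

Now the barriers themselves, in the same order of levels. For the closure of the ring, the barrier in electronic energy above the minimum at the reactant end of the path in the gas phase, always with the saddle point and the minima on both sides as optimised at B3LYP-D3(BJ)/def2-SVP, comes to 50.1 kcal/mol at B3LYP-D3(BJ)/def2-SVP, 50.5 kcal/mol at B3LYP/def2-SVP and 49.5 kcal/mol at ωB97M-V/def2-TZVP.

What about the energy balance between the open chain and the ring? At the geometry's own level the calculation finds a 1.7 kcal/mol reaction energy in electronic energy between the minima at the two ends of the path at B3LYP-D3(BJ)/def2-SVP in the gas phase. With the dispersion term left out, it comes to a 1.5 kcal/mol reaction energy in electronic energy between the minima at the two ends of the path at B3LYP/def2-SVP//B3LYP-D3(BJ)/def2-SVP in the gas phase. The last single point yields a 1.8 kcal/mol reaction energy in electronic energy between the minima at the two ends of the path at ωB97M-V/def2-TZVP//B3LYP-D3(BJ)/def2-SVP in the gas phase.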